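I start from the drawing: `CC[C:5]#[N+:1][N-:3]C.FC(F)[C:9]#[CH:7]>>CC[c:5]1[n:1][n:3](C)[c:9](C(F)F)[cH:7]1`. Two bonds have to be made, C5-C7 and N3-C9. No bond has to be broken outright. C5-N1 is drawn as a triple bond on the left, and so is C7-C9; on the right both stand inside the ring. Now the substituents. C5 carries the ethyl group, N3 the methyl group, C9 the difluoromethyl group and C7 a hydrogen. The product has a five-membered ring.

The step drawn here, read from left to right, is a 1,3-dipolar cycloaddition of a nitrile imine to an alkyne.

One saddle point stands between the two ends of this path. How high is it? And what does high mean here: which energy, counted from where, with which method, in which medium? I fix that now, before I quote anything.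

Energies are given in electronic energy at ωB97M-V/def2-TZVP//B3LYP-D3(BJ)/def2-SVP in the gas phase and a barrier is counted from the complex of the two partners, unless something else is named. For this cycloaddition, the calculation gives a barrier of 8.0 kcal/mol at ωB97M-V/def2-TZVP//B3LYP-D3(BJ)/def2-SVP in the gas phase, in electronic energy, above the complex of the two partners. I hold on to that number as my reference.

Next question. I keep the same structures and vary only the method. What does the barrier come to then? Side by side, on the geometries optimised at B3LYP-D3(BJ)/def2-SVP, the saddle point's and those of the minima on both sides, the barrier in electronic energy above the complex of the two partners in the gas phase comes to 6.0 kcal/mol at B3LYP-D3(BJ)/def2-SVP, 6.9 kcal/mol at B3LYP-D3(BJ)/def2-TZVP, 8.5 kcal/mol at M06-2X/6-311+G(d,p) and 8.0 kcal/mol at ωB97M-V/def2-TZVP.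

I take the method that built the geometries as my baseline and go through the others one at a time. Set against B3LYP-D3(BJ)/def2-SVP, B3LYP-D3(BJ)/def2-TZVP//B3LYP-D3(BJ)/def2-SVP moves the barrier, counted from the complex of the two partners, by 0.9 kcal/mol: the two values count as about the same; both barriers are in electronic energy in the gas phase. Then the next method: set against B3LYP-D3(BJ)/def2-SVP, M06-2X/6-311+G(d,p)//B3LYP-D3(BJ)/def2-SVP raises the barrier, counted from the complex of the two partners, by 2.5 kcal/mol; both barriers are in electronic energy in the gas phase.

Last, the medium. I stay with the baseline method and put a continuum around the molecules. That makes two solvents and two models, so four cases. I take them one by one. At B3LYP-D3(BJ)/def2-SVP, in electronic energy, a conductor-like polarizable continuum model of acetonitrile in place of the gas phase moves the barrier, counted from the complex of the two partners, by 0.1 kcal/mol: the two values count as about the same. Same solvent, other model: at B3LYP-D3(BJ)/def2-SVP, in electronic energy, the SMD (solvation model based on density) continuum model of acetonitrile in place of the gas phase moves the barrier, counted from the complex of the two partners, by 0.1 kcal/mol: the two values count as about the same. Now the other solvent: at B3LYP-D3(BJ)/def2-SVP, in electronic energy, a conductor-like polarizable continuum model of toluene in place of the gas phase moves the barrier, counted from the complex of the two partners, by 0.0 kcal/mol: the two values count as about the same. And its second model: at B3LYP-D3(BJ)/def2-SVP, in electronic energy, the SMD (solvation model based on density) continuum model of toluene in place of the gas phase moves the barrier, counted from the complex of the two partners, by 0.4 kcal/mol: the two values count as about the same.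

One question remains: where does the step lead?

The step shows a -108.5 kcal/mol reaction energy at B3LYP-D3(BJ)/def2-SVP in the gas phase, in electronic energy, between the minima at the two ends of the path.

It also shows a -111.4 kcal/mol reaction energy at ωB97M-V/def2-TZVP//B3LYP-D3(BJ)/def2-SVP in the gas phase, in electronic energy, between the minima at the two ends of the path.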